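Question: how does `C=C(C)N(N)CC=O` break apart into `[C-]#[O+]`, `C=NN` and `C=CC` in a single step, and what does that cost?

Answer. Begin with the reactant as drawn, all bonds intact: `C=[C:6](C)[N:5](N)[CH2:2][CH:4]=[O:9]`. The nitrogen N5 carries three groups: an amino group, the vinylic carbon C6 of an isopropenyl group, and the methylene carbon C2. C2 is bonded to the aldehyde carbon C4, and C4 holds the hydrogen H4 and the oxygen O9. The labelled reaction is `C=[C:6](C)[N:5](N)[CH2:2][CH:4]=[O:9]>>[O+:9]#[C-:4].N[N:5]=[CH2:2].C=[CH:6]C`. Reading it off, the aldehyde hydrogen changes its partner: C4-H4 breaks and C6-H4 forms, which turns the isopropenyl group into propene. To set that propene free, N5-C6 breaks. To release carbon monoxide, C2-C4 breaks and C4-O9 rises to a triple bond. What remains is the fragment with N5 and C2, in which C2-N5 rises to a double bond. In the transition state five of the six named atoms form a ring, namely H4, C4, C2, N5 and C6; O9 lies outside that ring.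

Three questions are open. Where on the path does the transition state lie? Do N5-C6 and C2-C4 change together or one after the other? How high is the barrier?

Two conventions come in ahead of the numbers. For the bonds, by bond order is meant the Wiberg bond order in the IAO basis, by charge the IAO charge. For the energies, the level is B3LYP-D3(BJ)/def2-SVP in the gas phase and the energies are given in electronic energy, unless something else is named; a barrier is counted from the minimum at the reactant end of the path.

Now follow the path. At its reactant end, look at the distance between H4 and C6 and at the three bonds that are to break: 2% into the stretch of the path in which the bonds change, the electronic energy at B3LYP-D3(BJ)/def2-SVP in the gas phase stands at 27.1 kcal/mol above the minimum at the reactant end of the path; C6-H4 is 2.07 Å long (bond order 0.03), C4-H4 is 1.12 Å long (0.87), N5-C6 is 1.68 Å long (0.93), C2-C4 is 1.53 Å long (0.96).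

Moving on, the thing to watch is the hydrogen between C4 and C6, alongside the link from N5 to C6. Where is the top of the path? In the calculation, the transition state lies at 35% of the stretch of the path in which the bonds change, and judged by how far the bond changes have come, the transition state is central. How do the changing bonds compare there? For the hydrogen, C4-H4 and C6-H4 are about equally far along at the transition state. For the carbon-carbon bond, at the transition state, C2-C4 is less advanced than N5-C6.

Beyond the top, attention goes to C2-C4 and to the separation of the three fragments. At the product end of the stretch the same four distances are the ones to inspect: 99% into the stretch of the path in which the bonds change, the electronic energy at B3LYP-D3(BJ)/def2-SVP in the gas phase stands at 26.0 kcal/mol above the minimum at the reactant end of the path; C6-H4 is 1.09 Å long (bond order 0.89), C4-H4 is 2.02 Å long (0.05), N5-C6 is 2.61 Å long (0.02), C2-C4 is 2.48 Å long (0.09).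

On the matter of sequence, along the path N5-C6 changes before C2-C4, and the path has a single stage.

That leaves the height. The path itself has a 69.0 kcal/mol barrier in electronic energy above the minimum at the reactant end of the path at B3LYP-D3(BJ)/def2-SVP in the gas phase. A single-point energy on the same geometries yields a 76.9 kcal/mol barrier in electronic energy above the minimum at the reactant end of the path at ωB97M-V/def2-TZVP//B3LYP-D3(BJ)/def2-SVP in the gas phase.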